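`[H]/N=C(\N)[N:8]([C:6](C)=O)[CH:2]=[CH2:3]`

C3-C6 has to form and C6-N8 has to break in the reaction `[H]/N=C(\N)[N:8]([C:6](C)=O)[CH:2]=[CH2:3]>>[H]/N=C(N)/[N:8]=[CH:2]/[CH2:3][C:6](C)=O`. The steps of its class are taken from two public data sets and computed anew: those in which the same pattern of bonds between the same elements forms, breaks and changes in order. The reactant is a guanidine: a central carbon carries an imino nitrogen with one hydrogen, an amino nitrogen, and N8. That third nitrogen bears no hydrogen; its two further substituents are an acetyl group, joined through the carbonyl carbon C6, and a vinyl group, joined through C2. C2 bears one hydrogen and is double-bonded to C3, the terminal methylene carbon with its two hydrogens. C6 bears a methyl group and the carbonyl oxygen besides its bond to N8. Neither the reactant nor the product contains a ring as drawn. One bond forms and one breaks: the acetyl carbon C6 leaves N8 and attaches to C3, the end of the vinyl group remote from N8. Two further bonds change order in the same step. C2-N8 rises to a double bond, and C3-C2 drops to a single bond. At the saddle point the reacting atoms N8, C2, C3 and C6 form a ring of four atoms. No hydrogen changes its atom in this step, and the central carbon and its amino and imino nitrogens keep their bonds as drawn. The product is a ketone linked to an imine: N8 now bears the central carbon and the double bond to C2, C3 is a methylene carbon between C2 and C6, and C6 now carries carbon on both sides of its carbonyl group. Barriers from the minimum at the reactant end of the path, in electronic energy, in the gas phase, on geometries optimised at B3LYP-D3(BJ)/def2-SVP. From B3LYP/def2-SVP to B3LYP-D3(BJ)/def2-SVP this step's barrier goes from 47.9 kcal/mol to 48.2 kcal/mol: by +0.3 kcal/mol. For that change the class's median is -0.1 kcal/mol over 196 steps computed alike; eight of ten lie between -1.3 kcal/mol and +0.7 kcal/mol; this step lies inside that span. The class's median move, -0.1 kcal/mol, is small: what counts on a next step of this class computed alike is the allowance: the barrier at B3LYP/def2-SVP with the median added came within 1.2 kcal/mol of the barrier at B3LYP-D3(BJ)/def2-SVP in eight of ten or more of these steps. For this step too the sum came within the allowance: 47.8 kcal/mol, 0.4 kcal/mol from its barrier at B3LYP-D3(BJ)/def2-SVP; taken as it is, the barrier at B3LYP/def2-SVP misses that at B3LYP-D3(BJ)/def2-SVP by 0.3 kcal/mol; this step is one of the 196 steps counted.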